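A: Start with the drawings, `[CH2:4]=[CH:9][CH2:7][O:3][C:8](=[CH2:2])c1ccc(C)cc1` and `[CH2:4]=[CH:9][CH2:7][O:3][C:8](=[CH2:2])C1OCCO1`. In both, O3 carries the chain C7, C9, C4 and links to C8, and C2 is a methylene end double-bonded to C8. The only difference is the group on C8: a 4-methylphenyl group in one, in the other a dioxolane ring bonded through the carbon between its two oxygens.

B: Where does that put the group relative to the reacting atoms?

A: Directly on one of them. C2-C4 forms and O3-C7 breaks. C8-O3 and C7-C9 rise to double bonds, and C2-C8 and C4-C9 drop to single bonds. C8 belongs to the ring of six reacting atoms, and the transition state is a boat in both members.

B: What would one expect from the structures alone?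

A: The forecaster reasoned that the unit of O3, C8 and C2 would pick up polarization as the oxygen-carbon bond stretches. The forecaster thought that the 4-methylphenyl group could spread that polarization. The forecaster argued that the dioxolane ring would pull electron density through the sigma framework and would have no pi system to share. The forecaster expected the 4-methylphenyl member to reach its transition state with less energy, and it guessed a size for that gap. Barriers are counted from the reactant at its lowest located minimum; unless something else is named they are given in electronic energy, in the gas phase, at ωB97M-V/def2-TZVP//B3LYP-D3(BJ)/def2-SVP. As for the order of the two members, the blind forecast that the 4-methylphenyl member would have the lower barrier holds: the barrier in electronic energy above the reactant at its lowest located minimum at ωB97M-V/def2-TZVP//B3LYP-D3(BJ)/def2-SVP in the gas phase for the 1,3-dioxolan-2-yl member, 35.5 kcal/mol, is higher than that for the 4-methylphenyl member, 34.2 kcal/mol. The blind forecast of 2.5 kcal/mol for the gap by which the 4-methylphenyl member would lie below the other, both barriers taken in electronic energy above the reactant at its lowest located minimum at ωB97M-V/def2-TZVP//B3LYP-D3(BJ)/def2-SVP in the gas phase, came out 1.2 kcal/mol too large, which counts as a hit.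

B: And the difference itself, stated from one member to the other?

A: In the calculation, the barrier in electronic energy above the reactant at its lowest located minimum at ωB97M-V/def2-TZVP//B3LYP-D3(BJ)/def2-SVP in the gas phase of the 1,3-dioxolan-2-yl member lies 1.3 kcal/mol above that of the 4-methylphenyl member.

B: The group stands on C8, and O3 is bonded to C8. How long is O3-C7 at each transition state?

A: O3-C7 at the transition state of the 1,3-dioxolan-2-yl member, 1.97 Å, is longer than that bond at the transition state of the 4-methylphenyl member, 1.93 Å.

B: C2 is the other ring neighbour of C8. What about C2-C4?

A: The optimised structures have lengths of 2.39 Å for C2-C4 and 1.93 Å for O3-C7 at the transition state of the 4-methylphenyl member and lengths of 2.40 Å for C2-C4 and 1.97 Å for O3-C7 at the transition state of the 1,3-dioxolan-2-yl member.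

B: How far has each bond come?

A: By bond order is meant the Wiberg bond order in the IAO basis, at B3LYP-D3(BJ)/def2-SVP. The two members are about the same in the C2-C4 distance, the mean share of their change in bond order that the two forming and breaking bonds have made and the synchronicity, all at the transition state. Taking each member alone, at the transition state of the 4-methylphenyl member, O3-C7 is further along than C2-C4, and at the transition state of the 1,3-dioxolan-2-yl member, O3-C7 is further along than C2-C4. Along the path, the transition state is central in both members.

B: Where does the step end?

A: The products are the ketones `C=CCCC(=O)c1ccc(C)cc1` and `C=CCCC(=O)C1OCCO1`. The reaction energy in electronic energy between the separate, relaxed molecules of the two sides at ωB97M-V/def2-TZVP//B3LYP-D3(BJ)/def2-SVP in the gas phase for the 4-methylphenyl member, -21.3 kcal/mol, is lower than that for the 1,3-dioxolan-2-yl member, -19.1 kcal/mol.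

B: What do the barriers look like at the level that supplied the geometries?

A: The barrier in electronic energy above the reactant at its lowest located minimum at B3LYP-D3(BJ)/def2-SVP in the gas phase for the 4-methylphenyl member, 28.6 kcal/mol, and that for the 1,3-dioxolan-2-yl member, 28.9 kcal/mol, are about the same.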